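Take the structure on the page: `COc1c(OC)[cH:1][c:4](-[c:7]2[n:3]c3sc(C)cn3[c:9]2/[CH:2]=C2/C(=O)Nc3ccccc32)[c:8]([Br:6])c1OC`. A student asks what it costs to swing the aryl ring about its bond to the heterocycle. Begin at the far end, at the benzene ring of the oxindole, and follow it round to the carbonyl and to the ring carbon that carries the exocyclic double bond. The other carbon of that alkene holds H2 and is bonded to C9. C9 belongs to an imidazole ring fused to a thiazole ring with a methyl group, and N3 sits in the same imidazole ring, bonded to C7. From C7 a single bond runs to C4 of a benzene ring that also holds C1, C8 and a row of methoxy groups on its far side. That bond, C7-C4, is the moving part. What happens here is the passage of two linked aromatic rings through one plane. Of the four atoms beside the axis, C9 bears an alkene or imine carbon, N3 is bare, C8 bears a bromine and C1 bears a hydrogen. In the flat form C9 lines up with C1, and N3 with C8. The numbers in this answer have a single origin. The neural network potential OrbMol v2 gave structures and energies.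

The forecaster, shown only the drawing and the motion, judged this the kinder of the possible passages: bromine slid past the ring nitrogen and the little H1 met the alkenyl arm, whereas bromine against that arm looked far worse. It still did not count the passage as cheap, for the bromine, held rigidly by its methoxy neighbour, pressed on the nitrogen lone pair with both contact and electrostatic repulsion, only partly eased by the wide exterior angles of the imidazole ring. It also saw H1 pressing on the alkenyl carbon and H2, forcing the arm to bend or turn and give up some conjugation with the heterocycle. Conjugation gained between the rings in the flat form seemed to repay only a little of this. It therefore placed the barrier in the moderate range, above a simple ortho-bromo biaryl and well below stable atropisomers. For the start, it reasoned that the bromine and the arm together pushed the rings far from coplanar, while residual conjugation and face-to-face contact with the oxindole held the twist somewhat short of perpendicular.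

Here is what the calculation returned, beginning with the cost the student asked about. The measure is gas-phase electronic energy, from the starting minimum. The passage costs a barrier of 7.2 kcal/mol. One starting conformer underlies the barrier. On the barrier the forecaster offered 11.0 kcal/mol, which is 3.8 kcal/mol too high. The end lies 1.4 kcal/mol above the start. From the end, the molecule faces a return barrier of 5.8 kcal/mol.

Now turn from energy to shape. The twist of one ring against the other reads 7° at the top, against about 55° at the outset and about 50° at the finish. On the twist at the start the forecaster named 66°, which is about 11° too wide. At the top the dihedral angle C9-C7-C4-C8 comes to -171°.

Look next at the edges of the passage. On the edge where C9 faces C1, the closest contact at the top is H2···H1 at 1.94 Å. Where N3 passes C8, N3···Br6 closes to 3.00 Å at the top.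

The axis itself comes last. The angle C7-C4-C8 is 124° at the outset, 126° at the top and 123° at the finish. C7-C4 runs from 1.47 Å through 1.48 Å at the top to 1.47 Å.

A word on the pedigree of these numbers follows. The potential approximates ωB97M-V in def2-TZVPD. One boundary remains for the student to keep in mind. Only this passage was computed, not the one that brings C9 past C8.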